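Bonds to make and break, by atom label, all read from this drawing: `O=C/[C:4]([CH:7]=[CH2:1])=[CH:8]/[CH:3]=[C:6]=O>>O=C[C:4]1=[CH:7][CH2:1][C:6](=O)[CH:3]=[CH:8]1`. As drawn, from left to right, this step is a six-electron ring closure of a dienylketene to a cyclohexa-2,4-dienone.

The left side is one open-chain molecule. Its two ends are C1, the methylene carbon of a vinyl arm, and C6, the ketene carbon, which carries its oxygen and is doubly bonded to C3. The right side is one molecule with a six-membered ring of C4, C7, C1, C6, C3 and C8. C6-C1 forms, and it is the one new bond; no pair of bonded atoms comes fully apart. C7-C1 drops to a single bond and C4-C7 rises to a double bond. C8-C4 drops to a single bond and C3-C8 rises to a double bond. C6-C3 drops to a single bond, and C6 is now a ring ketone carbon. The formyl group stands on C4, and C1 carries two hydrogens.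

The class is one in which one molecule becomes another; everything here is at B3LYP-D3(BJ)/def2-SVP in the gas phase, the geometries and harmonic frequencies too; for both reaction energies the reactant side's energy is taken off the product side's: a difference between the minima at the two ends of the path; each species counts as an ideal gas at 1 atm, 298.15 K. This step's reaction energy is -28.2 kcal/mol in electronic energy and -25.5 kcal/mol in free energy: a correction of +2.7 kcal/mol. By itself the entropy term is +1.7 kcal/mol: no molecule is gained or lost, so little free motion is traded for vibration or back; the rest of the correction, +1.0 kcal/mol, is zero-point energy and thermal enthalpy. Across all classes, over 550 computed steps in which one molecule becomes another (none larger than 23 non-hydrogen atoms), the middle one of the corrections is +0.7 kcal/mol; four in five stay between -1.8 kcal/mol and +3.6 kcal/mol; for any such step of a class not counted here: add 0.7 kcal/mol to its electronic reaction energy; margin 2.9 kcal/mol. Within the class, over 67 counted steps, the correction has its median at +2.8 kcal/mol; +2.4 kcal/mol to +3.3 kcal/mol holds four of five; this step's own correction lies inside that range. With the class known, add 2.8 kcal/mol to a further step's electronic reaction energy to get the one in free energy, with a margin of 0.5 kcal/mol, that range's farthest reach from its median; the margins told here describe the correction's spread, not the reaction energy's accuracy. The coarser rule, worked on this step, gives -27.5 kcal/mol where the calculation has -25.5 kcal/mol: 2.0 kcal/mol apart, inside the coarser rule's margin of 2.9 kcal/mol. With the class known, -28.2 kcal/mol plus 2.8 kcal/mol comes to -25.4 kcal/mol, which leaves 0.1 kcal/mol to the computed -25.5 kcal/mol, inside the class's margin of 0.5 kcal/mol; on this step the class's rule is the closer of the two.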